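In `C[C:8]#[N+:4][CH2-:6].CS[C:1](C)=[CH2:7]>>CS[C@@:1]1(C)[CH2:6][N:4]=[C:8](C)[CH2:7]1`, the bonds to be made are C8-C7 and C6-C1. The step drawn here, read from left to right, is a 1,3-dipolar cycloaddition of a nitrile ylide to an alkene.

What are the two molecules on the left? One is the nitrile ylide `[CH2-:6][N+:4]#[C:8]C`, with a formal positive charge on N4 and a formal negative charge on C6, a methylene end. C8, the other end of the ylide, carries a methyl group. The second molecule is the alkene `[CH2:7]=[C:1](C)SC`. Its C1 carries a methyl group and a methylthio group, and C7 is a methylene end.

What stands on the right? One molecule, `CS[C@@:1]1(C)[CH2:6][N:4]=[C:8](C)[CH2:7]1`, with a ring of five atoms: C1, C6, N4, C8 and C7. It carries no formal charges.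

What is gone from the left side? No pair of bonded atoms comes apart. C7-C1 drops to a single bond, and the carbon-nitrogen triple bond of the ylide is drawn as a double bond in the ring.

What is new at C1 beyond its bond? C1 is a stereocentre on the product side, drawn as one configuration.

In this class two molecules become one; each reaction energy is the difference between the separate, relaxed molecules of the two sides: what the product side has, less what the reactant side has; everything here is at B3LYP-D3(BJ)/def2-SVP in the gas phase, the geometries and harmonic frequencies too; 298.15 K, every species an ideal gas at 1 atm. This step's reaction energy is -71.3 kcal/mol in electronic energy and -51.4 kcal/mol in free energy: a correction of +19.9 kcal/mol. +15.8 kcal/mol is the entropy term by itself: two freely moving molecules have become one, which trades translation and rotation for vibration; beside the entropy term stands +4.1 kcal/mol of zero-point energy and thermal enthalpy. Whatever the class, over 22,021 computed steps in which two molecules become one, the largest with 28 non-hydrogen atoms, the corrections have their median at +18.1 kcal/mol; +16.1 kcal/mol to +19.7 kcal/mol holds four in five; where no class is known, add 18.1 kcal/mol to the electronic reaction energy and keep a margin of 2.0 kcal/mol. The margin is too narrow for some kinds of joining, though, whose correction is only about 15 kcal/mol. In this class by itself 262 steps are counted: a median correction of +19.4 kcal/mol, with four in five from +18.3 kcal/mol to +20.3 kcal/mol; this step's own correction lies inside that range. To estimate the reaction energy in free energy of a further step of this class, add 19.4 kcal/mol to its electronic reaction energy and allow 1.1 kcal/mol (how far that range reaches from its median); what the margin covers is the correction's spread, not the error of a reaction energy. On this step the coarser rule gives -53.2 kcal/mol against -51.4 kcal/mol computed: 1.8 kcal/mol apart, inside the coarser rule's margin of 2.0 kcal/mol. The class's rule on this step: -71.3 kcal/mol plus 19.4 kcal/mol gives -51.9 kcal/mol, 0.5 kcal/mol from the computed -51.4 kcal/mol, inside the class's margin of 1.1 kcal/mol; on this step the class's rule is the closer of the two.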